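In `Cc1ccc(-c2ccc(-[c:7]3[n:3][n:9][n:8](C)[n:6]3)o2)cc1>>Cc1ccc(-c2ccc([C:7]#[N+:6][N-:8]C)o2)cc1.[N:3]#[N:9]` the bonds to be broken are C7-N3 and N8-N9, and no new bond joins atoms that were apart in the reactant. The reactant is a single molecule of three linked rings, with no formal charge on any atom. Its tetrazole ring has five atoms, one carbon and four nitrogens. Within that ring, C7 is bonded to N3 and N6, N9 lies between N3 and N8, and N8 lies between N9 and N6. N8 bears a methyl group. C7 bears a furan ring, linked through the furan carbon next to its oxygen. The other carbon next to that oxygen bears a benzene ring, and this ring has a methyl group para to the link. The tetrazole ring is gone in the products: N3 and N9 leave as a molecule of dinitrogen, with N9-N3 a triple bond. The other product is an open chain in which C7, bearing the furan ring, has a triple bond C7-N6; N6 carries a positive formal charge, and N8, with its methyl group, a negative one.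

The numbers of 48 reactions of our own computing, each, as drawn, a loss of dinitrogen from a 2-substituted tetrazole to a nitrile imine, stand together on a card (a summary in numbers, counted over reactions of one class) of this reaction's class; they all start from a 2-methyltetrazole whose position 5 bears a furan-2-yl ring with a group at its own position 5. The level is ωB97M-V/def2-TZVP//B3LYP-D3(BJ)/def2-SVP in the gas phase, the energies are electronic, and a barrier counts from the minimum at the reactant end of the path. On the card the middle eight tenths of the barriers run from 50.6 kcal/mol to 52.1 kcal/mol, around a median of 51.4 kcal/mol. Estimating each member by the median of all the others gives a mean absolute error of 0.5 kcal/mol, and 100% of the members come out within two kcal/mol. This reaction's own estimate, made without it, is 51.4 kcal/mol. This reaction's own calculation finds a barrier of 51.2 kcal/mol. This reaction's barrier falls inside the span of eight of ten of the card's barriers. By 0.2 kcal/mol the estimate is too high: a miss smaller than the card's mean error, 0.5 kcal/mol. At the saddle point, for C7-N3 eight of ten of the card's reactions have 1.80 Å to 1.81 Å, the card estimates 1.81 Å, and the calculation gives 1.81 Å; for N8-N9 eight of ten of the card's reactions have 2.07 Å to 2.13 Å, the card estimates 2.10 Å, and the calculation gives 2.10 Å.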